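`C/[N+:6]([O-:5])=[CH:2]/c1ccc(F)cc1.N#CC[C:8]#[CH:4]`

Note to self: the ring to watch has five atoms at the saddle point, C2, N6, O5, C8 and C4, and the whole step is written around it: `C/[N+:6]([O-:5])=[CH:2]/c1ccc(F)cc1.N#CC[C:8]#[CH:4]>>C[N:6]1[O:5][C:8](CC#N)=[CH:4][C@@H:2]1c1ccc(F)cc1`. Read the left side atom by atom. C2 carries its hydrogen and the fluorophenyl ring and is double-bonded to N6. N6 holds the methyl group and the formal positive charge, and O5, attached to N6, holds the formal negative charge. In the other molecule, C4 is the terminal alkyne carbon with its hydrogen, and C8 is the inner alkyne carbon, carrying the methylene that leads to the cyano group. Now the right side. Two bonds form, C2-C4 and O5-C8. C2-N6 drops to a single bond. C4-C8, drawn triple on the left, is drawn double in the product. As drawn, from left to right, this step is a 1,3-dipolar cycloaddition of a nitrone to an alkyne.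

The saddle point and the minima on both sides were optimised at B3LYP-D3(BJ)/def2-SVP, and every other level here is a single point on those structures. Open questions for these notes: how high is the barrier, what is the reaction energy, and how far does each number differ from level to level? Here the level is B3LYP-D3(BJ)/def2-SVP in the gas phase, energies are told in electronic energy and a barrier is measured from the separated molecules, save where something else is named.

Start with the level of the geometry. The step has a barrier that comes to 8.4 kcal/mol in electronic energy above the separated molecules at B3LYP-D3(BJ)/def2-SVP in the gas phase. For the full conversion of the two molecules into the product, the calculation finds a reaction energy of -47.2 kcal/mol in electronic energy between the separate, relaxed molecules of the two sides at B3LYP-D3(BJ)/def2-SVP in the gas phase.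

Now change the basis set and keep the B-level name of the geometry's family: the next single point is B3LYP-D3(BJ)/def2-TZVP. Here the step has a barrier that comes to 13.5 kcal/mol in electronic energy above the separated molecules at B3LYP-D3(BJ)/def2-TZVP//B3LYP-D3(BJ)/def2-SVP in the gas phase. From B3LYP-D3(BJ)/def2-SVP to B3LYP-D3(BJ)/def2-TZVP//B3LYP-D3(BJ)/def2-SVP the barrier, counted from the separated molecules, rises by 5.1 kcal/mol; both barriers are in electronic energy in the gas phase. The product side of this single point comes out with a reaction energy of -40.5 kcal/mol in electronic energy between the separate, relaxed molecules of the two sides at B3LYP-D3(BJ)/def2-TZVP//B3LYP-D3(BJ)/def2-SVP in the gas phase.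

Then keep the basis set and change the functional: the last single point is PBE0-D3(BJ)/def2-TZVP. The step now has a barrier that comes to 11.4 kcal/mol in electronic energy above the separated molecules at PBE0-D3(BJ)/def2-TZVP//B3LYP-D3(BJ)/def2-SVP in the gas phase. From B3LYP-D3(BJ)/def2-SVP to PBE0-D3(BJ)/def2-TZVP//B3LYP-D3(BJ)/def2-SVP the barrier, counted from the separated molecules, rises by 3.0 kcal/mol; both barriers are in electronic energy in the gas phase. The conversion into the product is computed with a reaction energy of -49.8 kcal/mol in electronic energy between the separate, relaxed molecules of the two sides at PBE0-D3(BJ)/def2-TZVP//B3LYP-D3(BJ)/def2-SVP in the gas phase.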